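In the step `CC([NH:5][CH:10]=[O:1])[C:6](N)([OH:3])[CH3:2]>>CC([NH:5][CH:10]([OH:1])[CH3:2])[C:6](N)=[O:3]`, N5 carries a formyl group, whose carbon C10 bears a hydrogen and the double-bonded O1, and a methine carbon with its own methyl group joins N5 to C6. A carbon-carbon bond forms, a hydrogen-oxygen bond forms, a carbon-carbon bond breaks, a hydrogen-oxygen bond breaks, a carbon-oxygen single bond becomes a double bond and a carbon-oxygen double bond becomes a single bond: this step and the other members of its class, steps that start from one molecule, taken from two public data sets and computed anew, share this pattern of bonds. Of a structure only the changing bonds, and which of them have an atom in common, decide on membership; 10 non-hydrogen atoms is the largest member's size. The reactant `CC([NH:5][CH:10]=[O:1])[C:6]([CH3:2])(N)[OH:3]` is an open-chain molecule. C6 carries four groups: the methyl group C2, the hydroxyl group with O3 and H3, an amino group and the methine carbon. N5 stands between that methine carbon and C10, and it bears one hydrogen. The methyl carbon changes partners: C2-C6 breaks and C10-C2 forms. The hydroxyl hydrogen changes partners in the same step: O3-H3 breaks and O1-H3 forms. C6-O3 rises to a double bond, and C10-O1 drops to a single bond. At the saddle point six named atoms, C2, C6, O3, H3, O1 and C10, form a ring, and N5 lies outside it. The product `[CH3:2][CH:10]([OH:1])[NH:5]C(C)[C:6](N)=[O:3]` has a carboxamide group at C6, and C10 now bears the methyl group C2, a hydroxyl group with O1 and H3, a hydrogen and N5. Both barriers are electronic energies in the gas phase, counted from the minimum at the reactant end of the path, on geometries from B3LYP-D3(BJ)/def2-SVP. This step's barrier reads 74.3 kcal/mol at B3LYP/def2-SVP and 73.1 kcal/mol at B3LYP-D3(BJ)/def2-SVP, a move by -1.2 kcal/mol. For that change the class's median is -0.9 kcal/mol over 178 steps computed alike; eight of ten lie between -1.9 kcal/mol and 0.0 kcal/mol; this step lies inside that span. The class moves by -0.9 kcal/mol in the median, by less than its allowance; on a single step the median may help or not; for a next step of this class computed alike, add the class's median to its barrier at B3LYP/def2-SVP and allow 1.0 kcal/mol either way for the barrier at B3LYP-D3(BJ)/def2-SVP: the sum lay that near in eight of ten or more of the steps counted. With nothing added this step's barrier at B3LYP/def2-SVP lies 1.2 kcal/mol from the one at B3LYP-D3(BJ)/def2-SVP; the class's median brings it to 73.4 kcal/mol, which is 0.3 kcal/mol off: within the allowance. This step is one of the 178 steps counted.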